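Which bonds change when this chlorinated diene meets this cyano alkyne, and how high is the barrier of the step?

Start with the groups on the reacting atoms in the step as drawn, `C/[CH:7]=[CH:9]/[CH:3]=[CH:1]/Cl.C[C:4]#[C:5]C#N>>C[C@@H:7]1[CH:9]=[CH:3][C@H:1](Cl)[C:5](C#N)=[C:4]1C`.

The step drawn here, read from left to right, is a Diels-Alder reaction with an alkyne as the dienophile.

The diene `C/[CH:7]=[CH:9]/[CH:3]=[CH:1]/Cl` is a chain of four carbons, C7, C9, C3 and C1, with double bonds at C7-C9 and C3-C1 and a single bond at C9-C3 between them. Its two ends carry the groups: C7 bears a methyl group and a hydrogen, C1 a chlorine and a hydrogen. The alkyne `C[C:4]#[C:5]C#N` has its triple bond at C4-C5, with a methyl group on C4 and a cyano group on C5. Two bonds form, C7-C4 and C1-C5, joining the methyl-bearing end of the diene to the methyl-bearing alkyne carbon and the chlorine-bearing end to the cyano-bearing one. C7-C9 drops to a single bond, C3-C1 drops to a single bond, and C9-C3 rises to a double bond, while C4-C5 is a double bond in the product `C[C:4]1=[C:5](C#N)[C@@H:1](Cl)[CH:3]=[CH:9][C@H:7]1C`. That product holds a new six-membered carbon ring, in which C7 and C1 are stereocentres.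

B3LYP-D3(BJ)/def2-SVP, gas phase, for energies, geometries and harmonic frequencies alike; in this class two molecules meet at the saddle point, and both barriers count from the separated molecules. Zero-point energy is what a molecule's vibrations keep at absolute zero; a barrier takes in its change from starting point to saddle point. This step's barrier goes from 18.9 kcal/mol in electronic energy to 20.4 kcal/mol with zero-point energy: by +1.5 kcal/mol. With 377 of the class's steps counted the median correction is +1.1 kcal/mol; four in five range from +0.8 kcal/mol to +1.5 kcal/mol; the step told here lies at the upper end of that range. With 1.1 kcal/mol added, the electronic barrier met the barrier with zero-point energy within 0.4 kcal/mol in at least four of five counted steps; the same serves for a further step of the class. Applied here the rule yields 20.0 kcal/mol, the calculation 20.4 kcal/mol; that leaves 0.4 kcal/mol, which is inside the margin.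

How often such an estimate holds was counted on some computed cases of the class; for further cases it may hold less often.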